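Three bonds have to form in `CC(=O)N[CH:9]=[CH2:4].Fc1c(F)c(F)c([C:6](=[O:1])[O:5][OH:10])c(F)c1F>>CC(=O)N[C@H:9]1[CH2:4][O:10]1.Fc1c(F)c(F)c([C:6]([OH:1])=[O:5])c(F)c1F`: C4-O10, C9-O10 and H10-O1. Two bonds have to break: O10-H10 and O10-O5. In the same step, C4-C9 drops to a single bond, O5-C6 rises to a double bond and C6-O1 drops to a single bond. The step drawn here, read from left to right, is an epoxidation of an alkene by a peracid (the Prilezhaev reaction). The product `CC(=O)N[C@H]1CO1` carries a three-membered ring, and the other product `O=C(O)c1c(F)c(F)c(F)c(F)c1F` is a carboxylic acid on a fluorinated benzene ring.

How high is the barrier on the way from the reactants to these products? From which starting point is it counted, and what becomes of the number when the method or the surroundings change? Unless something else is named, an energy here is an electronic energy at ωB97M-V/def2-TZVP on geometries from B3LYP-D3(BJ)/def2-SVP in the gas phase, and a barrier is counted from the separated molecules. On that footing, the calculation gives an 18.0 kcal/mol barrier in electronic energy above the separated molecules at ωB97M-V/def2-TZVP//B3LYP-D3(BJ)/def2-SVP in the gas phase.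

The two molecules can also meet in a complex, a minimum at the reactant end of the path, and this offers a second starting point. The same saddle point then stands at a 22.4 kcal/mol barrier in electronic energy above the complex of the two partners at ωB97M-V/def2-TZVP//B3LYP-D3(BJ)/def2-SVP in the gas phase. The gap between the two starting points has its own figure. Counted from the complex of the two partners the barrier in electronic energy at B3LYP-D3(BJ)/def2-SVP in the gas phase is 6.8 kcal/mol higher than counted from the separated molecules. One caution: in a basis of this size each partner borrows the other's basis functions once the two are close, which lowers the complex and the transition state by a few kcal/mol against the separated molecules (basis-set superposition).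

The next question concerns the method, with every structure left untouched. With the saddle point and the minima on both sides kept as optimised at B3LYP-D3(BJ)/def2-SVP, the barrier in electronic energy above the separated molecules in the gas phase comes to 7.3 kcal/mol at B3LYP-D3(BJ)/def2-SVP, 7.6 kcal/mol at B3LYP-D3(BJ)/def2-TZVP, 18.7 kcal/mol at M06-2X/6-311+G(d,p), 19.3 kcal/mol at M06-2X/6-31G(d) and 18.0 kcal/mol at ωB97M-V/def2-TZVP. Each of these can be set against the method that produced the geometries. For the triple-zeta basis, in electronic energy in the gas phase, the change from B3LYP-D3(BJ)/def2-SVP to B3LYP-D3(BJ)/def2-TZVP//B3LYP-D3(BJ)/def2-SVP moves the barrier, counted from the separated molecules, by 0.3 kcal/mol, which counts as about the same. The first of the two remaining comparisons runs as follows: in electronic energy in the gas phase, the change from B3LYP-D3(BJ)/def2-SVP to M06-2X/6-311+G(d,p)//B3LYP-D3(BJ)/def2-SVP raises the barrier, counted from the separated molecules, by 11.4 kcal/mol. The second uses a smaller basis set on the same functional, and in electronic energy in the gas phase, the change from B3LYP-D3(BJ)/def2-SVP to M06-2X/6-31G(d)//B3LYP-D3(BJ)/def2-SVP raises the barrier, counted from the separated molecules, by 12.0 kcal/mol.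

The surroundings come last. Two continuum models are applied to each of two solvents. For the first solvent, going from the gas phase to a conductor-like polarizable continuum model of acetonitrile at B3LYP-D3(BJ)/def2-SVP, in electronic energy, lowers the barrier, counted from the separated molecules, by 2.5 kcal/mol, and going from the gas phase to the SMD (solvation model based on density) continuum model of acetonitrile at B3LYP-D3(BJ)/def2-SVP, in electronic energy, lowers the barrier, counted from the separated molecules, by 2.3 kcal/mol. For the second solvent, going from the gas phase to a conductor-like polarizable continuum model of toluene at B3LYP-D3(BJ)/def2-SVP, in electronic energy, lowers the barrier, counted from the separated molecules, by 1.3 kcal/mol, and going from the gas phase to the SMD (solvation model based on density) continuum model of toluene at B3LYP-D3(BJ)/def2-SVP, in electronic energy, lowers the barrier, counted from the separated molecules, by 1.2 kcal/mol.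

There remains the question of where the step leads. The step has a reaction energy of -60.5 kcal/mol in electronic energy between the minima at the two ends of the path at B3LYP-D3(BJ)/def2-SVP in the gas phase. It also has a reaction energy of -59.6 kcal/mol in electronic energy between the minima at the two ends of the path at ωB97M-V/def2-TZVP//B3LYP-D3(BJ)/def2-SVP in the gas phase.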